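`C[C@@:2](c1ccc(Br)cc1)([CH2:3][CH:9]=[CH2:5])[CH:4]=[CH2:8]`

The ring in which the bonds change has six atoms: C2, C3, C9, C5, C8 and C4. In the reactant these six atoms are a chain with C5 and C8 at its ends. C2 is a stereocentre that carries a methyl group and a bromophenyl group besides its chain neighbours, C3 and C4. C4 and C8 are joined by a double bond, and C9 and C5 by another, while C3 is a methylene group between C2 and C9. The reaction as drawn is `C[C@@:2](c1ccc(Br)cc1)([CH2:3][CH:9]=[CH2:5])[CH:4]=[CH2:8]>>C/[C:2](c1ccc(Br)cc1)=[CH:4]\[CH2:8][CH2:5][CH:9]=[CH2:3]`. On the product side C2 is doubly bonded to C4 and still carries the methyl and bromophenyl groups. C8 and C5 are methylene groups joined to each other, and C9 and C3 form a terminal double bond. Reading the two sides atom by atom, C5-C8 forms and C3-C2 breaks. C2-C4 rises to a double bond and C9-C3 rises to a double bond, while C5-C9 drops to a single bond and C4-C8 drops to a single bond. As drawn, from left to right, this step is a Cope rearrangement.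

What follows is electronic energy at B3LYP-D3(BJ)/def2-SVP in the gas phase, with each barrier counted from the minimum at the reactant end of the path, wherever nothing else is named. For the two bonds to follow, C5-C8 and C3-C2, the bond orders are of Wiberg's kind, in the IAO basis. Attention goes to C5 and C8, and to C3 and C2, along the path: the point at 26% of the stretch of the path in which the bonds change has an electronic energy at B3LYP-D3(BJ)/def2-SVP in the gas phase of 29.3 kcal/mol above the minimum at the reactant end of the path, with 2.61 Å for C5-C8 (bond order 0.09), 2.04 Å for C3-C2 (0.64). Where does the transition state of C5-C8 and C3-C2 lie? The transition state lies at 50% of the stretch of the path in which the bonds change. The ring through C2, C3, C9, C5, C8 and C4 is a boat at the transition state, lying roughly as in the boat form of cyclohexane, not as in its chair form. How high does this transition state stand? The calculation gives a 34.6 kcal/mol barrier at B3LYP-D3(BJ)/def2-SVP in the gas phase, in electronic energy, above the minimum at the reactant end of the path, set beside a 44.4 kcal/mol barrier at ωB97M-V/def2-TZVP//B3LYP-D3(BJ)/def2-SVP in the gas phase, in electronic energy, above the minimum at the reactant end of the path. How far have C5-C8 and C3-C2 changed at the transition state? At the transition state the two forming and breaking bonds stand, on average, at 48% of their change in bond order; under 40% counts as early and over 60% as late, so it is central; the per cent of the stretch measures something else, the place on the way. Which of the two has come further there? At the transition state, C5-C8 is less advanced than C3-C2. Do C5-C8 and C3-C2 change together or one after the other? Along the path C5-C8 lags behind C3-C2. The path has a single stage. At what point does each of C3-C2 and C5-C8 reach the midpoint of its change? C3-C2 has made half of its change by 39% of the stretch of the path in which the bonds change, and C5-C8 has made half of its change by 62% of that stretch. Then C5 and C8 are the pair to read, with C3 and C2 beside them: the point at 74% of the stretch of the path in which the bonds change has an electronic energy at B3LYP-D3(BJ)/def2-SVP in the gas phase of 27.4 kcal/mol above the minimum at the reactant end of the path, with 2.06 Å for C5-C8 (bond order 0.66), 2.55 Å for C3-C2 (0.10). The point at 74% of that stretch is not the path's end: its energy stands 33.6 kcal/mol above the minimum at the product end of the path. The whole step carries a -6.2 kcal/mol reaction energy at B3LYP-D3(BJ)/def2-SVP in the gas phase, in electronic energy, between the minima at the two ends of the path.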